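In `[CH2:4]=[O+:3][O-:1].CS(=O)(=O)[C:8](C)=[CH2:6]>>CS(=O)(=O)[C@@:8]1(C)[CH2:4][O:3][O:1][CH2:6]1` the bonds to be made are C4-C8 and O1-C6, while C4-O3 drops to a single bond and C8-C6 drops to a single bond. The step drawn here, read from left to right, is a 1,3-dipolar cycloaddition of a carbonyl oxide to an alkene. On the left stands the carbonyl oxide `[CH2:4]=[O+:3][O-:1]`, a chain of three heavy atoms. Its carbon C4 is a methylene carbon with a double bond to the central oxygen O3, which bears the formal positive charge; O3 has a single bond to the terminal oxygen O1, which bears the formal negative charge. Beside it stands the alkene `[CH2:6]=[C:8](C)S(C)(=O)=O`. Its carbon C8, the atom that meets C4, carries a methyl group and, through sulfur, a methylsulfonyl group; its carbon C6, the atom that meets O1, is a methylene carbon. On the right stands `C[C:8]1(S(C)(=O)=O)[CH2:4][O:3][O:1][CH2:6]1`, a neutral molecule built on a saturated five-membered ring with two neighbouring oxygen atoms and three carbon atoms. In it C8 has four single bonds: to C4, to C6, to the methyl carbon and to sulfur. O3 and O1 carry no formal charge there. The geometries come from B3LYP-D3(BJ)/def2-SVP and stay the same at both levels; the comparison is of electronic energies in the gas phase; by reaction energy is meant the difference between the separate, relaxed molecules of the two sides. From B3LYP-D3(BJ)/def2-SVP to ωB97M-V/def2-TZVP this step's reaction energy goes from -69.1 kcal/mol to -70.3 kcal/mol: the reaction energy shifts by -1.2 kcal/mol. Among the 241 steps counted for this class, the shift has a median of -4.2 kcal/mol, eight of ten from -5.1 kcal/mol to -3.0 kcal/mol; among those counted, this step lies over that span. For a further step in this class, the reaction energy at ωB97M-V/def2-TZVP is estimated as the one at B3LYP-D3(BJ)/def2-SVP less 4.2 kcal/mol, with a margin of 1.2 kcal/mol, as far as that span reaches from the median; it is the shift's spread that the margin measures: how near either level comes to the true value is another matter. For this step the rule yields -69.1 kcal/mol less 4.2 kcal/mol, that is -73.3 kcal/mol, where ωB97M-V/def2-TZVP gives -70.3 kcal/mol; the difference, 3.0 kcal/mol, is outside the margin.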